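I start with what is drawn. `C[CH:8]=[C:5]=O` is a ketene: C8 carries a methyl group and one hydrogen, and it is double-bonded to C5. C5 bears no hydrogen and is double-bonded to an oxygen. `FC(F)C[CH:3]=[O:9]` is an aldehyde: C3 carries one hydrogen and a difluoroethyl chain, and it is double-bonded to O9. Each partner is neutral as drawn.

What has to happen? C8-C3 must form and C5-O9 must form. C8-C5 drops to a single bond, and C3-O9 drops to a single bond. The product is a lactone with a four-membered ring. In it, C8 and C3 each bear four different groups.

That is the fork. The bonds are the same on both paths, so I can only tell the paths apart by name. The trans lactone path ends in `C[C@@H]1C(=O)O[C@H]1CC(F)F`. The cis lactone path ends in `C[C@@H]1C(=O)O[C@@H]1CC(F)F`.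

What would one expect from the structures alone? The forecaster pictured the ketene coming in crossed over the aldehyde. The forecaster reasoned that this crossed approach would decide the stereochemistry. It reasoned that the cis arrangement would line up the ketene terminus slightly better with the carbonyl carbon. It thought that the methyl group and the alkyl chain would enjoy a compact, attractive contact on that path. The forecaster argued that the trans approach would avoid that contact and would twist the ketene away from the forming bond. The forecaster expected that the cis lactone path would have the lower barrier.

Now I need energies. Unless something else is named, an energy here is an electronic energy at ωB97M-V/def2-TZVP on geometries from B3LYP-D3(BJ)/def2-SVP in the gas phase, and a barrier is counted from the separated molecules. On the two barriers, the blind forecast that the cis lactone path would have the lower barrier does not hold: the barrier in electronic energy above the separated molecules at ωB97M-V/def2-TZVP//B3LYP-D3(BJ)/def2-SVP in the gas phase on the cis lactone path, 23.0 kcal/mol, and that on the trans lactone path, 22.2 kcal/mol, are about the same.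

I pin down the gap next. The barrier in electronic energy above the separated molecules at ωB97M-V/def2-TZVP//B3LYP-D3(BJ)/def2-SVP in the gas phase of the trans lactone path and that of the cis lactone path lie 0.8 kcal/mol apart, which counts as about the same. The trans lactone path and the cis lactone path lie too close to name a winner.

Next I go to the transition states and ask how far the bonds have come. By bond order is meant the Wiberg bond order in the IAO basis, by charge the IAO charge, at B3LYP-D3(BJ)/def2-SVP. I look at where each saddle point sits on its path, and the transition state is early in both paths. What the paths share I state once: the two paths are about the same in the mean share of their change in bond order that the two forming bonds have made, the charge on C5 and the charge on C3, all at the transition state.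

From here on I look only at what differs. How evenly do the two forming bonds advance on each path? The synchronicity at the transition state of the trans lactone path, 0.89, is smaller than that at the transition state of the cis lactone path, 0.96. For the cis lactone path I can name the two bonds: at the transition state of the cis lactone path, C5-O9 and C8-C3 are about equally far along.

Now the charges, atom by atom. I begin with C8, the ketene carbon that carries the methyl group. The charge on C8 at the transition state of the cis lactone path, -0.26 e, is more positive than that at the transition state of the trans lactone path, -0.29 e. Next comes O9, the aldehyde oxygen that is bonded to C5 in the lactone. The charge on O9 at the transition state of the trans lactone path, -0.41 e, is more positive than that at the transition state of the cis lactone path, -0.44 e.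

Then I turn to the two lactones as products. The reaction energy in electronic energy between the separate, relaxed molecules of the two sides at ωB97M-V/def2-TZVP//B3LYP-D3(BJ)/def2-SVP in the gas phase on the cis lactone path, -35.6 kcal/mol, and that on the trans lactone path, -36.2 kcal/mol, are about the same.

I end with a second look at the two barriers. The barrier in electronic energy above the separated molecules at B3LYP-D3(BJ)/def2-SVP in the gas phase on the trans lactone path, 17.2 kcal/mol, is lower than that on the cis lactone path, 18.9 kcal/mol.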